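`C[N:8]1[C:1](=[O:2])[C:4](=O)[C:9](Cl)=[C:6]1c1c(F)c(F)c(F)c(F)c1F>>C/[N:8]=[C:6](\c1c(F)c(F)c(F)c(F)c1F)[C:9](Cl)=[C:4]=O.[C-:1]#[O+:2]`

`COC(OC)[C:6]1=[C:9](Cl)[C:4](=O)[C:1](=[O:2])[N:8]1C>>COC(OC)/[C:6]([C:9](Cl)=[C:4]=O)=[N:8]\C.[C-:1]#[O+:2]`

Taken from left to right as drawn, each of the two reactions is a loss of carbon monoxide from a pyrrole-2,3-dione to an imidoylketene.

The one change between the two structures is the group on C6: the pentafluorophenyl member has a pentafluorophenyl ring there, the dimethoxymethyl member a carbon bearing two methoxy groups and a hydrogen. Left-hand side, for both: a single molecule built on a five-membered ring of one nitrogen and four carbons. Going round that ring by label: N8, C1, C4, C9, C6, and back to N8. C1 and C4 are carbonyl carbons, O2 being the oxygen on C1, and C9-C6 is the ring's carbon-carbon double bond. Right-hand side, for both: two molecules, an open chain running through N8, C6, C9 and C4, and carbon monoxide, made of C1 and O2.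

Gone on the right: N8-C1 and C1-C4, the two bonds that held C1 in the ring. Among the bonds that remain, N8-C6 rises to a double bond, C9-C6 drops to a single bond, and C4-C9 rises to a double bond, giving the ketene end of the chain. C1-O2 is double on the left and triple on the right.

On both sides the changed group is bonded directly to C6, an atom whose bonds to N8 and C9 change. N8, the neighbour of C6, is one end of a broken bond. On the left, C1 and C4 each stand two bonds from C6.

Reaction energies are ranked with their signs, the more negative being the lower, and not ranked at 1.0 kcal/mol or less apart; the reaction energies compared are electronic ones, from the single level B3LYP-D3(BJ)/def2-SVP; the same structures, those optimised in the gas phase, are used in both media; both reaction energies are defined alike: the difference between the separate, relaxed molecules of the two sides, with the left-hand side subtracted.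

In the gas phase, 43.8 kcal/mol is computed as the reaction energy of the pentafluorophenyl member, 46.3 kcal/mol as that of the dimethoxymethyl member; the pentafluorophenyl member's reaction energy is the lower of the two, by 2.5 kcal/mol.

Taken in a conductor-like polarizable continuum model of acetonitrile, the reaction energy is 48.3 kcal/mol in the pentafluorophenyl member's case and 46.7 kcal/mol in the dimethoxymethyl member's: a difference of 1.6 kcal/mol, and the dimethoxymethyl member lies lower.

Subtracting the pentafluorophenyl member's reaction energy from the dimethoxymethyl member's gives the energy of a formal exchange: the dimethoxymethyl member's reaction forwards, the pentafluorophenyl member's backwards.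

As the medium changes, the pentafluorophenyl member's reaction energy shifts by +4.5 kcal/mol, the dimethoxymethyl member's by +0.4 kcal/mol: the difference goes from +2.5 kcal/mol to -1.6 kcal/mol, a change of 4.1 kcal/mol.

Within the class (252 counted pairs from 158 reactions), the median shift of a reaction energy is 4.5 kcal/mol in size, the median change of a difference 0.7 kcal/mol; eight in ten differences change by 1.5 kcal/mol or less; 196 pairs can be ranked in the gas phase, and in the conductor-like model of acetonitrile the ranking is unchanged in 174, reversed in 2 and lost, as too close, in 20; the pairs counted for the class include this pair.

Given a further pair from this class, carry the difference in the gas phase over unchanged; eight times out of ten the difference in the conductor-like model of acetonitrile lies within 1.5 kcal/mol of that; in 174 of the 196 ranked pairs the lower member stays the same; single reaction energies are shifted at least twice as much, 4.5 kcal/mol against 0.7 kcal/mol in the median; what is measured is the change of medium, not the error of the continuum model.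

In this pair the difference changes by 4.1 kcal/mol, outside the rule's 1.5 kcal/mol; in the gas phase the lower reaction energy belongs to the pentafluorophenyl member, in the conductor-like model of acetonitrile to the dimethoxymethyl member.

How often such an estimate holds was counted on some computed cases of the class; for further cases it may hold less often.

With the geometries unchanged, a better level, ωB97M-V/def2-TZVP, gives gas-phase reaction energies of +33.5 kcal/mol for the pentafluorophenyl member and +36.4 kcal/mol for the dimethoxymethyl member.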